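The groups around the reacting atoms can be read straight off the drawing: `C[N:5]=[N+:7]=[N-:8].c1ccc(C[C:3]#[CH:1])nc1>>C[n:5]1[n:7][n:8][c:3](Cc2ccccn2)[cH:1]1`. On the left, a methyl group sits on N5, at one end of a chain of three nitrogens, and N7 and N8 carry no other group. In the second molecule, C1 is the open end of a triple bond and carries a hydrogen. Its neighbour C3 carries a methylene linker, and that linker runs to a pyridine ring, on the ring carbon next to the ring nitrogen. The step drawn here, read from left to right, is a 1,3-dipolar cycloaddition of an azide to an alkyne. Partner A is `C[N:5]=[N+:7]=[N-:8]`, which bears N5, N7 and N8, and partner B is `[CH:1]#[C:3]Cc1ccccn1`, which bears C1 and C3. Two bonds have to form, N5-C1 and N8-C3. C1-C3 is drawn as a triple bond on the left and sits inside the new ring on the right. The product ring has five members, three nitrogens and two carbons, with the methyl group and the linker still in place.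

What could a chemist guess from the drawing alone? The forecaster reasoned that the azide must bend and the alkyne must start to deform before much bonding is gained. It judged that the saturated linker keeps the pyridine ring out of conjugation with the triple bond. It concluded that the barrier should lie close to that of a bare alkyne. The forecaster reasoned that N5-C1 should run ahead of N8-C3 because C3 carries the substituent. It also argued that pairing N8 with C3 should be an electronic mismatch. It expected N8-C3 to be the longer of the two at the saddle point.

Now the saddle point itself. The optimised structure has 2.16 Å for N5-C1 and 2.21 Å for N8-C3 at the transition state. The forecast of 2.20 Å for N5-C1 turned out 0.04 Å too long, which counts as a hit. The forecast of 2.30 Å for N8-C3 turned out 0.09 Å too long, which counts as a hit. For scale, the finished ring has N5-C1 measuring 1.36 Å at the product end of the path and N8-C3 measuring 1.37 Å.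

To follow the bonds through the step, note that bond orders are Wiberg bond orders in the IAO basis and charges are IAO charges, at B3LYP-D3(BJ)/def2-SVP. The bond order of N5-C1 at the transition state, 0.29, and that of N8-C3, 0.28, are about the same. How far have the two come? The two forming bonds have made 22% of their change in bond order on average at the transition state. The blind forecast that N5-C1 would be further along than N8-C3 at the transition state does not hold: at the transition state, N5-C1 and N8-C3 are about equally far along. Along the path N5-C1 and N8-C3 change together. The path runs in one stage. This is an early transition state.

Next, the old multiple bonds. The same structure has N7-N8 with a bond order of 2.12 at the transition state and C1-C3 with a bond order of 2.54.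

How high is the climb? The level is ωB97M-V/def2-TZVP//B3LYP-D3(BJ)/def2-SVP in the gas phase, the energies are given in electronic energy and a barrier is counted from the separated molecules, unless something else is named. The calculation arrives at a barrier that comes to 20.4 kcal/mol above the separated molecules, in electronic energy at ωB97M-V/def2-TZVP//B3LYP-D3(BJ)/def2-SVP in the gas phase. The blind forecast of 25.0 kcal/mol for the barrier in electronic energy above the separated molecules at ωB97M-V/def2-TZVP//B3LYP-D3(BJ)/def2-SVP in the gas phase turned out 4.6 kcal/mol too high.

What does it cost to bend each partner into shape, and what comes back once they touch? The 18.4 kcal/mol of electronic energy to distort partner A, the 8.0 kcal/mol of electronic energy to distort partner B and the electronic interaction energy of -11.5 kcal/mol between them add up to the barrier of 14.9 kcal/mol in electronic energy above the separated molecules at B3LYP-D3(BJ)/def2-SVP in the gas phase. And the frontier orbitals of the two partners? The gap from the HOMO of partner A to the LUMO of partner B at B3LYP-D3(BJ)/def2-SVP, 6.1 eV, and the gap from the HOMO of partner B to the LUMO of partner A at B3LYP-D3(BJ)/def2-SVP, 6.2 eV, are about the same.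

Where does the step end? The calculation puts it at a reaction energy that comes to -75.8 kcal/mol between the separate, relaxed molecules of the two sides, in electronic energy at ωB97M-V/def2-TZVP//B3LYP-D3(BJ)/def2-SVP in the gas phase.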